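Look at what sits on the reacting atoms in this reaction, `C[N:2]=[N+:8]=[N-:9].C/[CH:7]=[CH:5]/C>>C[N:2]1[N:8]=[N:9][C@@H:5](C)[C@@H:7]1C`. N2 carries a methyl group. N8 stands in the middle of the chain of three nitrogens, carries no group and has a formal positive charge. N9, at the other end of that chain, carries no group either and has a formal negative charge. No hydrogen sits on any of the three nitrogens. On the other partner, C7 and C5 are the two carbons of the double bond, and each of them bears one methyl group and one hydrogen. So the two ends of the alkene look alike as drawn, while the two ends of the azide differ: one nitrogen end has a methyl group and the other has none.

As drawn, from left to right, this step is a 1,3-dipolar cycloaddition of an azide to an alkene.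

Now read the bonds for yourself. N2 ends up joined to C7, and N9 ends up joined to C5. Those are the two bonds that form, N2-C7 and N9-C5. C7-C5 drops to a single bond. N2-N8 drops to a single bond. The product as drawn holds a ring of five atoms, three nitrogens and two carbons. N2 keeps its methyl group in that ring, and C5 and C7 keep theirs.

You need two conventions before we follow the path. Unless something else is named, an energy here is an electronic energy at B3LYP-D3(BJ)/def2-SVP in the gas phase and a barrier is counted from the complex of the two partners. The bond orders are of Wiberg's kind, in the IAO basis and the charges are IAO charges. The path has a single stage.

The atoms to watch are N2 and C7 on one side, N9 and C5 on the other. 4% of the way along the stretch of the path in which the bonds change, the electronic energy at B3LYP-D3(BJ)/def2-SVP in the gas phase lies 10.2 kcal/mol above the complex of the two partners; N2-C7 measures 2.53 Å (bond order 0.06), N9-C5 measures 2.58 Å (0.06).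

Where does the transition state lie? The transition state comes at 42% of the stretch of the path in which the bonds change. How high does it stand? The calculation finds a barrier that comes to 19.1 kcal/mol in electronic energy above the complex of the two partners at B3LYP-D3(BJ)/def2-SVP in the gas phase. Beside that stands a barrier that comes to 24.2 kcal/mol in electronic energy above the complex of the two partners at ωB97M-V/def2-TZVP//B3LYP-D3(BJ)/def2-SVP in the gas phase. And how far have the forming bonds come at that point? The two forming bonds have made 34% of their change in bond order at the transition state, on average: by that measure (under 40% early, over 60% late) it is early; where it lies on the way, in per cent of the stretch, is another measure.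

Now take N2-C7 and N9-C5 again, beyond the transition state. 76% of the way along the stretch of the path in which the bonds change, the electronic energy at B3LYP-D3(BJ)/def2-SVP in the gas phase lies 4.3 kcal/mol above the complex of the two partners; N2-C7 measures 1.84 Å (bond order 0.71), N9-C5 measures 1.78 Å (0.78). The path goes on beyond the point at 76% of that stretch: the energy there is still 28.9 kcal/mol above the minimum at the product end of the path. For the step, you get a -24.6 kcal/mol reaction energy in electronic energy between the minima at the two ends of the path at B3LYP-D3(BJ)/def2-SVP in the gas phase.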